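Take nothing on trust: begin with what is drawn, at the reactant end of the path, where every bond still stands as written. The reaction in question is `CS(=O)(=O)[N:2]=[N+:6]=[N-:9].Brc1ccc(C[C:5]#[CH:7])cc1>>CS(=O)(=O)[n:2]1[n:6][n:9][cH:7][c:5]1Cc1ccc(Br)cc1`. The step drawn here, read from left to right, is a 1,3-dipolar cycloaddition of an azide to an alkyne.

Look at the azide. Its chain runs N2, N6, N9, and N2 carries the sulfonyl group with its methyl. The drawing puts a formal positive charge on N6 and a formal negative charge on N9, with a double bond from N2 to N6 and another from N6 to N9. Now the alkyne. C5 and C7 share a triple bond; C7 is the terminal carbon and holds the one alkyne hydrogen, while C5 carries the methylene group that leads to the para-bromophenyl ring.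

Now compare the product as drawn. Two bonds form, N2-C5 and N9-C7. Each ties one end of the nitrogen chain to one alkyne carbon: N2 goes to C5, the carbon with the methylene group, and N9 goes to C7, the carbon with the hydrogen. The product holds a new five-membered ring. Its atoms are N2, N6, N9, C7 and C5.

For heights and distances the calculation has to speak. What follows is electronic energy at B3LYP-D3(BJ)/def2-SVP in the gas phase wherever nothing else is named, with each barrier counted from the complex of the two partners. By bond order is meant the Wiberg bond order in the IAO basis.

Take the pair N2 and C5 and the pair N9 and C7. How wide are these gaps at the near end of the stretch? At 3% of the stretch of the path in which the bonds change the electronic energy at B3LYP-D3(BJ)/def2-SVP in the gas phase is 13.1 kcal/mol above the complex of the two partners, with N2-C5 at 2.45 Å (bond order 0.07), N9-C7 at 2.47 Å (0.09).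

A sceptic asks next for the saddle point itself. Where does the transition state lie? The transition state comes at 31% of the stretch of the path in which the bonds change. Judged by how far the bond changes have come, the transition state is early. How high does it stand? The calculation arrives at a barrier in electronic energy above the complex of the two partners at B3LYP-D3(BJ)/def2-SVP in the gas phase that comes to 19.2 kcal/mol, and beside it stands a barrier in electronic energy above the complex of the two partners at ωB97M-V/def2-TZVP//B3LYP-D3(BJ)/def2-SVP in the gas phase that comes to 23.4 kcal/mol. The path has a single stage.

Back to the same four atoms, N2, C5, N9 and C7. What do the two gaps measure on the product side of the saddle point? At 98% of the stretch of the path in which the bonds change the electronic energy at B3LYP-D3(BJ)/def2-SVP in the gas phase is 45.2 kcal/mol below the complex of the two partners, with N2-C5 at 1.50 Å (bond order 1.10), N9-C7 at 1.40 Å (1.26). The point at 98% of that stretch is not the path's end: its energy stands 14.2 kcal/mol above the minimum at the product end of the path. The calculation gives a reaction energy in electronic energy between the minima at the two ends of the path at B3LYP-D3(BJ)/def2-SVP in the gas phase that comes to -59.4 kcal/mol.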